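The drawn reaction is `C1C[C@H]2OC(=O)[C:6](=[CH2:9])[C@@]2(OC(C)=O)[C@H]1CBr.[CH:3]1CCCCC1>>C1CCC[CH:3](C1)[CH2:9][C:6]1[C@@]2([C@H](OC1=O)CC[C@@H]2CBr)OC(C)=O`. C9 is a methylene carbon that carries two hydrogens and no other group, and it is double-bonded to C6. The substituents of the alkene all stand on C6: a ring carbonyl carbon and a quaternary ring carbon that bears the acetate group. That quaternary carbon also neighbours the ring carbon with the bromomethyl group. The other reacting atom, C3, is the radical carbon of the cyclohexyl radical, and it carries one hydrogen and its two ring neighbours.

What happens here is an attack of a carbon radical at the methylene carbon of an alkene that bears a carbonyl group.

Which bonds change? One bond forms, C9-C3, and C9-C6 drops to a single bond. In the product, C6 bears the unpaired electron, with the carbonyl group beside it and the acetate-bearing carbon as its other ring neighbour.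

How far apart are C9 and C3 in the transition structure, and how much has the alkene bond stretched there? The optimised structure shows C9-C3 of length 2.33 Å in the transition state and a C9-C6 distance of 1.35 Å in the transition structure. Set beside this is the alkene of the substrate, with a C9-C6 separation of 1.32 Å at the start of the path. The two bonds then stand at a C9-C3 distance of 1.55 Å at the product end and a C9-C6 distance of 1.48 Å at the end of the path.

How much energy does this geometry cost? For the energies, barriers start from the two partners' complex, as gas-phase electronic energy. Both geometries and energies were taken from OrbMol v2 (a neural network potential). The addition of the cyclohexyl radical to C9 faces a 2.2 kcal/mol barrier. The barrier counts from one conformer and arrangement of the partners, and a lower one may exist.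

And where does the step finish? The calculation assigns it a -29.5 kcal/mol reaction energy, between the two end minima. The potential stands in for ωB97M-V with def2-TZVPD.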